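Six reacting atoms form the ring at the saddle point of this step, `C1C[C:7](=[CH2:3])[C:1]1=[CH2:6].O=C[C:8]#[C:2]c1ccccc1>>O=C[C:8]1=[C:2](c2ccccc2)[CH2:3][C:7]2=[C:1](CC2)[CH2:6]1`: C3, C7, C1, C6, C8 and C2.

The drawing supplies the bookkeeping. In `[CH2:6]=[C:1]1CC[C:7]1=[CH2:3]`, C7 and C1 are neighbouring members of a four-membered ring, and each carries a methylene end: C3 sits on C7, C6 on C1. In `O=C[C:8]#[C:2]c1ccccc1`, a triple bond joins C8, which carries the aldehyde group, to C2, which carries the phenyl group. Two new bonds are needed, C6-C8 and C3-C2. C1-C7 rises to a double bond, C6-C1 drops to a single bond, and C7-C3 drops to a single bond. C8-C2, triple in the alkyne, is drawn double in the product. That product keeps the four-membered ring, with C1 and C7 as two of its members, and it holds the aldehyde group on C8 and the phenyl group on C2.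

As drawn, from left to right, this step is a Diels-Alder reaction with an alkyne as the dienophile. Turning an acyl group about its bond to the alkyne carbon can give more than one saddle point, and only one of them is given here, so its barrier is not shown to be the lowest; a check of eight reactions of amide, aldehyde, trifluoromethyl ketone and diester alkynes (b3lyp-d3bj with def2-svp, up to five starts each) found two to four, the two lowest about the same in height on six, close on two.

The saddle point given here and the minima on both sides were optimised at B3LYP-D3(BJ)/def2-SVP, and each further level is a single point on those structures. What height does each level assign to this one saddle point? What reaction energy does each assign to the step? And how far does each single-point barrier stand from the barrier at the level of the geometry?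

Unless the sentence names something else, read every energy as electronic energy at B3LYP-D3(BJ)/def2-SVP in the gas phase and every barrier as measured from the separated molecules. For the level of the geometry, the calculation gives a barrier of 14.7 kcal/mol at B3LYP-D3(BJ)/def2-SVP in the gas phase, in electronic energy, above the separated molecules. The first single point gives a barrier of 13.8 kcal/mol at B3LYP-D3(BJ)/6-31G(d)//B3LYP-D3(BJ)/def2-SVP in the gas phase, in electronic energy, above the separated molecules. The second single point, on the same structures, yields a barrier of 17.0 kcal/mol at B3LYP-D3(BJ)/def2-TZVP//B3LYP-D3(BJ)/def2-SVP in the gas phase, in electronic energy, above the separated molecules.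

Now the reaction energies, taken from the two sides of the equation as drawn. The level of the geometry assigns the step a -62.9 kcal/mol reaction energy at B3LYP-D3(BJ)/def2-SVP in the gas phase, in electronic energy, between the separate, relaxed molecules of the two sides. The first single point comes with a -63.1 kcal/mol reaction energy at B3LYP-D3(BJ)/6-31G(d)//B3LYP-D3(BJ)/def2-SVP in the gas phase, in electronic energy, between the separate, relaxed molecules of the two sides. The second brings a -55.0 kcal/mol reaction energy at B3LYP-D3(BJ)/def2-TZVP//B3LYP-D3(BJ)/def2-SVP in the gas phase, in electronic energy, between the separate, relaxed molecules of the two sides.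

That leaves the barrier at each single point, set against the level of the geometry. Going from B3LYP-D3(BJ)/def2-SVP to B3LYP-D3(BJ)/6-31G(d)//B3LYP-D3(BJ)/def2-SVP, in electronic energy in the gas phase, moves the barrier, counted from the separated molecules, by 0.9 kcal/mol: the two values count as about the same. For the remaining level, going from B3LYP-D3(BJ)/def2-SVP to B3LYP-D3(BJ)/def2-TZVP//B3LYP-D3(BJ)/def2-SVP, in electronic energy in the gas phase, raises the barrier, counted from the separated molecules, by 2.3 kcal/mol.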